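`O=[N+]([O-])c1cccc(/[CH:6]=[CH:7]\[CH2:4][O:2][C:9]#[N:1])c1>>O=[N+]([O-])c1cccc([C@@H:6]([N:1]=[C:9]=[O:2])[CH:7]=[CH2:4])c1`

`C1CCC(/[CH:6]=[CH:7]\[CH2:4][O:2][C:9]#[N:1])C1>>C1CCC([C@@H:6]([N:1]=[C:9]=[O:2])[CH:7]=[CH2:4])C1`

The two reactions shown share their class: either one, taken from left to right as drawn, is a [3,3]-sigmatropic rearrangement of an allylic cyanate or thiocyanate to an isocyanate or isothiocyanate.

The two reactions differ in one group, the one on C6: a benzene ring bearing a nitro group in the 3-nitrophenyl member, a saturated ring of five carbons in the cyclopentyl member. On the left-hand side of each reaction stands an allylic cyanate, in which C6 is double-bonded to C7, C7 is bonded to the methylene carbon C4, C4 is bonded to O2, and O2 is bonded to C9, which carries N1 through a triple bond. On the right-hand side stands an isocyanate, with its nitrogen N1 on C6 and with C4 as the terminal methylene carbon of a vinyl group on C6. The same bonds change in both members. N1-C6 forms and O2-C4 breaks. C9-O2 rises to a double bond, and C4-C7 rises to a double bond. N1-C9 drops to a double bond, and C7-C6 drops to a single bond. The changed group is bonded directly to C6 on both sides, and C6 is an atom whose bonds change: an alkene carbon on the left, a carbon bearing nitrogen on the right. The nitro group of the 3-nitrophenyl member stands at the meta position of its ring, away from every atom whose bonds change.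

The level B3LYP-D3(BJ)/def2-SVP and electronic energy are common to the four reaction energies; a reaction energy is, for both members, the difference between the reactant and the product, each at its lowest located minimum, left-hand side subtracted from right-hand side; the same structures, those optimised in the gas phase, are used in both media; lower means further towards the negative; at 1.0 kcal/mol or less apart, two reaction energies are too close to call. For the reaction energy in the gas phase the calculation returns -27.9 kcal/mol for the 3-nitrophenyl member and -30.2 kcal/mol for the cyclopentyl member: the cyclopentyl member is lower in reaction energy by 2.3 kcal/mol. The 3-nitrophenyl member has a reaction energy of -24.8 kcal/mol in a conductor-like polarizable continuum model of acetonitrile, the cyclopentyl member one of -27.2 kcal/mol; the cyclopentyl member's reaction energy is the lower of the two, by 2.4 kcal/mol. Run the cyclopentyl member's reaction forwards and the 3-nitrophenyl member's backwards, on paper: the energy of that exchange is the cyclopentyl member's reaction energy less the 3-nitrophenyl member's. From the gas phase to the conductor-like model of acetonitrile, +3.1 kcal/mol is the shift of the 3-nitrophenyl member's reaction energy and +3.0 kcal/mol that of the cyclopentyl member's; with its sign, the difference is -2.3 kcal/mol before and -2.4 kcal/mol after the change, 0.1 kcal/mol apart. For 205 pairs from 147 reactions of the class, by size, reaction energies shift by 2.8 kcal/mol in the median and differences change by 0.5 kcal/mol; eight in ten differences change by no more than 1.0 kcal/mol; of 151 pairs with a lower member in the gas phase, that member is still the lower in the conductor-like model of acetonitrile in 136, the other one in none, and the call is too close in 15; this pair was itself counted. In the case of one more pair from this class, the difference in the gas phase is kept as the estimate in the conductor-like model of acetonitrile, with 1.0 kcal/mol either way covering eight cases out of ten; the lower member stays the lower in 136 of 151 pairs that can be ranked; single reaction energies are shifted at least twice as much, 2.8 kcal/mol against 0.5 kcal/mol in the median; the counts compare one setting with the other and give no verdict on the continuum model. This pair's own difference changes by 0.1 kcal/mol between the two settings, within the rule's 1.0 kcal/mol; the ranking is the same both times: the cyclopentyl member lies lower in the gas phase and in the conductor-like model of acetonitrile.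

How often such an estimate holds was counted on some computed cases of the class; for further cases it may hold less often.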